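How high is the climb that turns these two small molecules into one five-membered ring? The step as drawn is `[CH:4]#[N+:9][O-:8].FC(F)(F)[C:1](C(F)(F)F)=[O:6]>>FC(F)(F)[C:1]1(C(F)(F)F)[O:8][N:9]=[CH:4][O:6]1`. As drawn, from left to right, this step is a 1,3-dipolar cycloaddition of a nitrile oxide to a carbonyl group. Partner A is `[CH:4]#[N+:9][O-:8]`, which bears C4, O8 and N9, and partner B is `[O:6]=[C:1](C(F)(F)F)C(F)(F)F`, which bears C1 and O6.

Start with the drawing. Two bonds form. C4-O6 ties the hydrogen-bearing carbon of partner A to the carbonyl oxygen of partner B, and O8-C1 ties the oxygen of partner A to the carbonyl carbon, which carries both trifluoromethyl groups. The ring of the product holds C1, O8, N9, C4 and O6. As drawn, no bond breaks outright: O6-C1 drops to a single bond, and C4-N9 goes from a triple to a double bond.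

What has to be known before a barrier means anything? How far each new bond has come at the saddle point, which way charge moves, and what each partner pays to bend.

Take the geometry. The transition state has a single imaginary frequency of 435i cm-1, and its reacting atoms form a ring of five atoms. The optimised structure has C4-O6 at 2.00 Å and O8-C1 at 2.04 Å at the transition state. For scale, the path finishes with C4-O6 measuring 1.36 Å at the product end of the path and O8-C1 measuring 1.41 Å.

How much bonding do those distances carry? Charges are IAO charges and bond orders are Wiberg bond orders in the IAO basis, at B3LYP-D3(BJ)/def2-SVP. C4-O6 has covered 28% of the way to its product bond order at the transition state, and O8-C1 has covered 32% of the way to its product bond order. The bonds that lose order stand at a bond order of 2.24 for C4-N9, a bond order of 1.58 for O6-C1 and a bond order of 1.34 for N9-O8. On average the two forming bonds stand at 30% of their change in bond order, and the saddle point is early. Does anything stop between the two ends? The path runs in one stage.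

Which way does charge travel between the molecules? Partner A has given up 0.17 e of charge at the transition state, and partner B has taken up 0.17 e of charge at the transition state.

Now the energies. Barriers are counted from the complex of the two partners; unless something else is named they are given in free energy (harmonic, 1 M), in the gas phase, at ωB97M-V/def2-TZVP//B3LYP-D3(BJ)/def2-SVP. What does bending cost each partner, and what comes back from their contact? In the calculation, the 23.7 kcal/mol of electronic energy to distort partner A, the 7.7 kcal/mol of electronic energy to distort partner B and the electronic interaction energy of -25.7 kcal/mol between them add up to the barrier of 5.7 kcal/mol in electronic energy above the separated molecules at B3LYP-D3(BJ)/def2-SVP in the gas phase. The climb from the opening question comes out as a 16.1 kcal/mol barrier in free energy (harmonic, 1 M) above the complex of the two partners at ωB97M-V/def2-TZVP//B3LYP-D3(BJ)/def2-SVP in the gas phase. And where does the step end? The ring closes with a reaction energy in free energy (harmonic, 1 M) between the minima at the two ends of the path at ωB97M-V/def2-TZVP//B3LYP-D3(BJ)/def2-SVP in the gas phase that comes to -32.1 kcal/mol.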